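`C1CC([C:4]([C:1]2=[C:5]([CH3:6])CCC2)=[O:2])C1>>C1CC(/[C:4](=[C:1]2\CCC[C:5]2=[CH2:6])[OH:2])C1`

`Fc1cccc([C:4]([C:1]2=[C:5]([CH3:6])CCC2)=[O:2])c1>>Fc1cccc(/[C:4](=[C:1]2\CCC[C:5]2=[CH2:6])[OH:2])c1`

One class holds both reactions shown: taken from left to right as drawn, either one is a [1,5] sigmatropic shift of hydrogen from a methyl group, cis to the carbonyl group, to the oxygen of an enone or enal, giving a dienol.

The two reactions differ in a single group on C4: the cyclobutyl member carries a four-membered carbon ring there, and the 3-fluorophenyl member a phenyl ring with fluorine two ring bonds from the carbon attached to C4. On the left-hand side of each reaction stands an enone. C4 is its carbonyl carbon, double-bonded to O2 and joined to C1 of a five-membered carbon ring, and C5-C1 is the ring double bond. C5 bears the methyl carbon C6, which holds H6. On the right-hand side stands a dienol, with a hydroxyl group on C4 and a methylene end at C6. The O2-H6 bond is new on the right-hand side, and the C6-H6 bond is lost. C4-O2 drops to a single bond, and C5-C1 drops to a single bond. C1-C4 rises to a double bond, and C6-C5 rises to a double bond. The changed group is bonded to C4 on both sides: it stands on an atom whose bonds change, next to O2 and C1. C5 and C6 lie beyond C1.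

Which member has the lower, that is the more negative, reaction energy is said only for differences above 1.0 kcal/mol; a reaction energy is, for both members, the difference between the reactant and the product, each at its lowest located minimum, left-hand side subtracted from right-hand side; the four reaction energies are electronic energies, computed at B3LYP-D3(BJ)/def2-SVP; reactants and products keep their gas-phase structures, and the solvent model is applied to these in a single-point calculation.

In the gas phase, 13.6 kcal/mol is computed as the reaction energy of the cyclobutyl member, 12.1 kcal/mol as that of the 3-fluorophenyl member, so that the 3-fluorophenyl member lies 1.5 kcal/mol lower.

The cyclobutyl member's reaction energy in a conductor-like polarizable continuum model of toluene amounts to 14.1 kcal/mol, the 3-fluorophenyl member's to 12.7 kcal/mol, so that the 3-fluorophenyl member lies 1.4 kcal/mol lower.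

On paper, the 3-fluorophenyl member's reaction forwards and the cyclobutyl member's backwards add up to an exchange, whose energy is the 3-fluorophenyl member's reaction energy less the cyclobutyl member's.

On going from the gas phase to the conductor-like model of toluene the reaction energy of the cyclobutyl member shifts by +0.5 kcal/mol, the one of the 3-fluorophenyl member by +0.6 kcal/mol; the difference reads -1.5 kcal/mol in the gas phase and -1.4 kcal/mol in the conductor-like model of toluene and so changes by 0.1 kcal/mol.

In this class, where 148 pairs of 120 reactions are counted, signs aside, the median is 0.5 kcal/mol for a reaction energy's shift and 0.2 kcal/mol for a difference's change, and 0.4 kcal/mol bounds the change in eight pairs out of ten; ranking is possible in the gas phase for 89 pairs: in the conductor-like model of toluene the ranking comes out the same in 86, opposite in none, too close to call in 3; this pair is one of the pairs counted for the class.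

If a further pair from the class is to be judged, estimate the difference in the conductor-like model of toluene by the one in the gas phase; eight times out of ten the two lie within 0.4 kcal/mol; of the 89 ranked pairs the ranking survives in 86; a difference changes by 0.2 kcal/mol in the median, a reaction energy on its own shifts by 0.5 kcal/mol: at least twice as much; the accuracy of the continuum model is not what these counts test.

This pair: a change of 0.1 kcal/mol in the difference, within the 0.4 kcal/mol that covers eight pairs in ten; and the 3-fluorophenyl member keeps the lower reaction energy from the gas phase to the conductor-like model of toluene.

How often such an estimate holds was counted on some computed cases of the class; for further cases it may hold less often.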